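Student: How do I think through this step from the drawing, and what do the new bonds look like at the transition state?

Tutor: Begin with the drawn reaction: `CC(C)(N(CC[C@H](N)C(=O)O)C[C@H]1O[C@@H](n2cnc3c(N)ncnc32)[C@H](O)[C@@H]1O)[C:1]#[CH:9].C1CCC([N:6]=[N+:3]=[N-:2])CC1>>CC(C)(N(CC[C@H](N)C(=O)O)C[C@H]1O[C@@H](n2cnc3c(N)ncnc32)[C@H](O)[C@@H]1O)[c:1]1[cH:9][n:6](C2CCCCC2)[n:3][n:2]1`. Look at the two alkyne carbons of the substrate. C9 carries one hydrogen and nothing else. C1 is joined to a carbon that holds two methyl groups and a tertiary amine nitrogen. That nitrogen bears a chain with an amino acid at its far end, and a methylene group that links it to a sugar ring carrying adenine. In the cyclohexyl azide, N6 bears the cyclohexyl ring, N3 is the central nitrogen with a formal positive charge, and N2 is the terminal nitrogen with a formal negative charge.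

As drawn, the step is a cycloaddition of an azide to a terminal alkyne that gives the 1,4-triazole.

Now read the bonds off the drawing. C9-N6 forms and C1-N2 forms, and the product has a five-membered ring. C1 and C9 carry different groups, so here is the question to ask. Do the two new bonds have the same length at the saddle point? A neural network potential named OrbMol v2 produced the energies and coordinates. The potential approximates ωB97M-V/def2-TZVPD. Energies and geometries both include a correction from a small network taught on similar steps at the potential's target DFT level.

Take the lengths now. C9-N6 at the transition state, 2.13 Å, is shorter than C1-N2, 2.17 Å. For comparison, the finished ring has C9-N6 of length 1.35 Å at the product end and C1-N2 at 1.36 Å at the product end.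

How high is the climb? Here the measure is gas-phase electronic energy, from the separated molecules. For this step the calculation gives an activation barrier of 22.1 kcal/mol. The barrier is that of one initial conformer.

And where does the step finish? The two sides differ by a reaction energy that comes to -75.7 kcal/mol between the separate, relaxed molecules of both sides.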